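In `N#C[C:2]1(C#N)[CH2:1][N:3]1c1ccc(-c2cc(F)cc(F)c2)cc1>>N#C[C-:2](C#N)[N+:3](c1ccc(-c2cc(F)cc(F)c2)cc1)=[CH2:1]`, C2 carries two cyano groups, its ring neighbour C1 is a methylene carbon with two hydrogens, and N3 carries an aryl group. That aryl group is a phenyl ring joined at its para position to a second phenyl ring, and the second ring has a fluorine at each of its two meta positions. The reactant is a neutral molecule built around a three-membered ring of one nitrogen and two carbons. Within this ring, C2 is bonded to both C1 and N3, and it has no hydrogen. N3 has three single bonds, two in the ring and one to the aryl group, and it bears no formal charge. The reaction begins and ends at one ring bond: C2-C1, the ring's one carbon-carbon bond, breaks, and the ring opens. What forms is an open chain in which N3 links C1 and C2, with C1 as a methylene end. N3-C1 rises to a double bond. N3 now bears a formal positive charge, and C2 a formal negative charge.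

For this reaction's class there is a card (a summary in numbers, counted over reactions of one class), made from 49 reactions that we computed ourselves; as drawn, each is a ring opening of an aziridine to an azomethine ylide; all of them start from an aziridine-2,2-dicarbonitrile with an aryl or hetaryl group on nitrogen. A barrier counts from the minimum at the reactant end of the path; all energies are electronic, at ωB97M-V/def2-TZVP//B3LYP-D3(BJ)/def2-SVP in the gas phase. The card's barriers have a median of 32.6 kcal/mol; eight of ten lie between 32.1 kcal/mol and 33.5 kcal/mol. The card checks itself: one member is left out and estimated by the median of the rest, and so each in turn; the mean miss is 0.6 kcal/mol, and 98% of the members are met within two kcal/mol. Made without this reaction, the estimate is 32.6 kcal/mol. 32.5 kcal/mol is the barrier from this reaction's own calculation. This reaction's barrier falls inside the span of eight of ten of the card's barriers. The estimate stands 0.1 kcal/mol too high, which is smaller than the 0.6 kcal/mol that the card errs by on the mean. At the saddle point, in eight of ten of the card's reactions C2-C1 measures between 2.00 Å and 2.02 Å; the card's estimate is 2.01 Å, the calculated length 2.01 Å.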